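`CCC[N+:7]([BH-:9](C)C)=[CH2:2]>>CCC[N:7]([B:9](C)C)[CH3:2]`

`C[BH-:9](C)[N+:7](c1cccc(Cl)c1)=[CH2:2]>>C[B:9](C)[N:7](c1cccc(Cl)c1)[CH3:2]`

The two reactions drawn here belong to one class: read from left to right, each is a hydride shift from boron to carbon in the Lewis adduct of a borane and an imine.

One swap on one atom separates these two substrates: the propyl member has a straight three-carbon chain on N7, and the 3-chlorophenyl member has a benzene ring there, joined to N7 through a ring carbon and carrying a chlorine at the meta position. Everything else in the two drawings is the same. Each starting molecule has a methylene group, C2, double-bonded to the nitrogen N7, and N7 also holds the boron B9. B9 carries two methyl groups and the hydrogen H9. As drawn, N7 has a formal plus charge and B9 a formal minus charge. The chemistry in both members is one move of one hydrogen: the H9-C2 bond forms and the B9-H9 bond breaks. C2-N7 drops to a single bond. The varied group sits on N7, the atom bonded to both C2 and B9, so it stands one bond away from each end of the hydrogen's move. The products are neutral molecules. In each, C2 has become a methyl group on N7, and B9 ends with three groups: its two methyls and N7.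

Which barrier is the lower is said only for gaps over 1.0 kcal/mol; one set of geometries, from the gas phase, serves both media; for either member a barrier is the height above the reactant at its lowest located minimum; the numbers compared are electronic energies at B3LYP-D3(BJ)/def2-SVP.

The barriers in the gas phase are 28.1 kcal/mol for the propyl member and 24.6 kcal/mol for the 3-chlorophenyl member; the gap is 3.5 kcal/mol, and the lower barrier is the 3-chlorophenyl member's.

In a conductor-like polarizable continuum model of acetonitrile, the propyl member has a barrier of 30.7 kcal/mol and the 3-chlorophenyl member one of 26.6 kcal/mol, a gap of 4.1 kcal/mol with the 3-chlorophenyl member as the lower.

The propyl member's barrier moves by +2.6 kcal/mol from the gas phase to the conductor-like model of acetonitrile, the 3-chlorophenyl member's by +2.0 kcal/mol; the 3-chlorophenyl member's barrier less the propyl member's makes a gap of -3.5 kcal/mol before the change and of -4.1 kcal/mol after, a move of 0.6 kcal/mol.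

Taking the counted pairs of the class together, 115 pairs of 80 reactions, barriers move by 2.7 kcal/mol in the median, gaps by 0.5 kcal/mol, each taken without its sign; in eight of ten pairs the gap moves by 1.0 kcal/mol at most; among the 75 pairs with a called gap in the gas phase the order is the same in the conductor-like model of acetonitrile for 65, the other way round for none and too close to call for 10; this pair is among those counted.

With a further pair of the class in view, the gap in the conductor-like model of acetonitrile is usually found within 1.0 kcal/mol of the gap in the gas phase; a single barrier is another matter: its median move, 2.7 kcal/mol, is at least twice the gap's, 0.5 kcal/mol; the 1.0 kcal/mol comes from the spread of the gaps' moves and holds nothing of the error of the continuum model.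

Worked on this pair: a move of 0.6 kcal/mol, within the 1.0 kcal/mol that eight of ten keep; and the order stands: the lower barrier is the 3-chlorophenyl member's in the gas phase and in the conductor-like model of acetonitrile.

How often such an estimate holds was counted on some computed cases of the class; for further cases it may hold less often.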